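Picture what the forecaster had on the desk: the two structures, the bonds that change, the level, the medium and the question. It had no number from the calculation, so no energy, no distance and no charge. You start from the same place. Here is the step as drawn, and read it from left to right with me: `FC(F)(F)/[CH:1]=[CH:4]/[CH:2]=[CH2:8].N#CCOC(=O)[CH:3]=[CH2:7]>>N#CCOC(=O)[C@H:3]1[CH2:8][CH:2]=[CH:4][C@@H:1](C(F)(F)F)[CH2:7]1`. As drawn, from left to right, this step is a Diels-Alder reaction. Partner A is `[CH2:8]=[CH:2]/[CH:4]=[CH:1]/C(F)(F)F`, which bears C1, C2, C4 and C8, and partner B is `[CH2:7]=[CH:3]C(=O)OCC#N`, which bears C3 and C7.

What can you read off those drawings? On partner A, C1 carries the trifluoromethyl group, and the chain runs from there through C4 and C2 to the methylene end, C8. The double bonds of that chain are C4-C1 and C8-C2. On partner B, C3 carries the ester group, whose tail ends in the cyano group, and C7 is the methylene end. Which atoms meet? Two bonds form, C8-C3 and C1-C7, and they close a ring of six carbons. C2-C4 rises to a double bond. C8-C2, C4-C1 and C3-C7 each drop to a single bond. In the product, the carbon with the ester group and the carbon with the trifluoromethyl group are joined through C7. The path we follow is endo, with the ester carbonyl group s-cis to the C3-C7 double bond, and its reacting atoms form a ring of six atoms at the transition state.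

What would somebody make of this with no computer at hand? The forecaster reasoned that both partners would be electron-poor, with the trifluoromethyl group draining partner A and the ester group draining partner B. It reasoned that this mismatch would weaken the donor-acceptor stabilisation of the forming bonds. The forecaster concluded that the barrier should be pushed up by this. And the two forming bonds? The forecaster expected C8-C3 to be the longer one, since it mistook C3 for the less nucleophilic end of partner B, when C3 is in fact the less electrophilic end. Then it reasoned that the trifluoromethyl group would disfavour bonding at C1 and stretch C1-C7, which would draw the two distances closer together. Finally, the forecaster judged that an exothermic step with that barrier should have a central transition state, midway along the path.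

Now to the calculation. Before any energy, a word on the convention: unless something else is named, an energy here is an electronic energy at ωB97M-V/def2-TZVP on geometries from B3LYP-D3(BJ)/def2-SVP in the gas phase and a barrier is counted from the separated molecules. How far apart do the two ends of the step lie? The calculation has a -48.3 kcal/mol reaction energy between the separate, relaxed molecules of the two sides, in electronic energy at ωB97M-V/def2-TZVP//B3LYP-D3(BJ)/def2-SVP in the gas phase. And the pass between them? Look at the spread across methods on the way to the last entry. One set of structures, the saddle point and the minima on both sides as optimised at B3LYP-D3(BJ)/def2-SVP, gives a barrier in electronic energy above the separated molecules in the gas phase of 6.9 kcal/mol at B3LYP-D3(BJ)/def2-SVP, 12.4 kcal/mol at B3LYP-D3(BJ)/def2-TZVP, 11.5 kcal/mol at M06-2X/6-311+G(d,p), 5.3 kcal/mol at PBE0-D3(BJ)/def2-SVP and 14.4 kcal/mol at ωB97M-V/def2-TZVP. The blind forecast of 22.0 kcal/mol for the barrier in electronic energy above the separated molecules at ωB97M-V/def2-TZVP//B3LYP-D3(BJ)/def2-SVP in the gas phase proved 7.6 kcal/mol too high.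

What does it take to bend each partner into its saddle-point geometry? The electronic distortion energy of partner B at B3LYP-D3(BJ)/def2-SVP in the gas phase, 9.2 kcal/mol, is smaller than that of partner A, 20.0 kcal/mol. Against that cost comes an electronic interaction energy of -22.2 kcal/mol between the two distorted partners at the transition state at B3LYP-D3(BJ)/def2-SVP in the gas phase.

Next, the frontier orbitals of the separate partners. Which pair stands closer? The gap from the HOMO of partner A to the LUMO of partner B at B3LYP-D3(BJ)/def2-SVP, 5.2 eV, is smaller than the gap from the HOMO of partner B to the LUMO of partner A at B3LYP-D3(BJ)/def2-SVP, 6.5 eV. Does charge move between the partners at the saddle point? One convention is needed for that question and for the bonds to come: bond orders are Wiberg bond orders in the IAO basis and charges are IAO charges, at B3LYP-D3(BJ)/def2-SVP. Partner A has given up 0.09 e of charge at the transition state, and partner B has taken up 0.09 e of charge at the transition state.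

Now the geometry. Take the bond to the carbon with the ester group: the optimised structure has a C8-C3 distance of 2.43 Å at the transition state. The forecast of 2.35 Å for C8-C3 proved 0.08 Å too short, which counts as a hit. Turn to the bond at the trifluoromethyl end, where the saddle point shows a C1-C7 distance of 2.12 Å. The forecast of 2.22 Å for C1-C7 proved 0.10 Å too long, which counts as a hit. The finished ring has a C8-C3 distance of 1.55 Å at the product end of the path and a C1-C7 distance of 1.55 Å.

How far have these bonds come by the saddle point? Bond orders speak to that, with a C8-C3 bond order of 0.27 at the transition state and a C1-C7 bond order of 0.43. Along the chain of partner A you find a C2-C4 bond order of 1.37, a C8-C2 bond order of 1.55 and a C4-C1 bond order of 1.43. On partner B there is a C3-C7 bond order of 1.46. At the transition state, C1-C7 is further along than C8-C3. Along the path the bonds change in one stage. On average the two forming bonds stand at 35% of their change in bond order at the transition state. That leaves the position of the saddle point on the path. The blind forecast that the transition state would be central does not hold: the saddle point is early.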